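How high is the barrier of this step at each of several levels of theory, and how far does each level stand from the level that gave the geometry?

The reaction as drawn is `[CH:6]#[N+:3][S-:2].C[C:1](C)=[CH:7]c1ccc(Cl)cc1>>C[C:1]1(C)[CH:6]=[N:3][S:2][C@H:7]1c1ccc(Cl)cc1`. In the first reactant, C6 carries one hydrogen and a triple bond to N3, N3 bears the positive charge, and S2 at the other end of the chain bears the negative charge. In the alkene, C1 carries two methyl groups, while C7 carries one hydrogen and the chlorophenyl group. Two bonds form, C6-C1 and S2-C7. C1-C7 drops to a single bond, and C6-N3, drawn triple on the left, is drawn double on the right. The product holds a five-membered ring with nitrogen and sulfur as neighbours.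

As drawn, from left to right, this step is a 1,3-dipolar cycloaddition of a nitrile sulfide to an alkene.

The saddle point and the minima on both sides were optimised at B3LYP-D3(BJ)/def2-SVP in the gas phase, and each other level is a single point on those structures. What barrier does each level give, and how far does it lie from the value of the geometry's own level? For the energies, barriers are counted from the separated molecules; unless something else is named they are given in electronic energy, in the gas phase, at B3LYP-D3(BJ)/def2-SVP.

The geometry's own level has a barrier in electronic energy above the separated molecules at B3LYP-D3(BJ)/def2-SVP in the gas phase that comes to 6.1 kcal/mol. The first single point has a barrier in electronic energy above the separated molecules at B3LYP/def2-SVP//B3LYP-D3(BJ)/def2-SVP in the gas phase that comes to 15.4 kcal/mol. The second brings a barrier in electronic energy above the separated molecules at B3LYP-D3(BJ)/6-31G(d)//B3LYP-D3(BJ)/def2-SVP in the gas phase that comes to 5.9 kcal/mol. A different functional and a different basis set yield a barrier in electronic energy above the separated molecules at M06-2X/6-311+G(d,p)//B3LYP-D3(BJ)/def2-SVP in the gas phase that comes to 11.2 kcal/mol. The next single point comes to a barrier in electronic energy above the separated molecules at ωB97X-D/def2-SVP//B3LYP-D3(BJ)/def2-SVP in the gas phase that comes to 11.1 kcal/mol. The same functional with its second basis set yields a barrier in electronic energy above the separated molecules at ωB97X-D/def2-TZVP//B3LYP-D3(BJ)/def2-SVP in the gas phase that comes to 13.5 kcal/mol.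

Now the two ends of the step. The geometry's own level has a reaction energy of -43.3 kcal/mol in electronic energy between the separate, relaxed molecules of the two sides at B3LYP-D3(BJ)/def2-SVP in the gas phase. The first single point has a reaction energy of -33.0 kcal/mol in electronic energy between the separate, relaxed molecules of the two sides at B3LYP/def2-SVP//B3LYP-D3(BJ)/def2-SVP in the gas phase. The second brings a reaction energy of -44.6 kcal/mol in electronic energy between the separate, relaxed molecules of the two sides at B3LYP-D3(BJ)/6-31G(d)//B3LYP-D3(BJ)/def2-SVP in the gas phase. The third yields a reaction energy of -47.5 kcal/mol in electronic energy between the separate, relaxed molecules of the two sides at M06-2X/6-311+G(d,p)//B3LYP-D3(BJ)/def2-SVP in the gas phase. The fourth comes to a reaction energy of -49.7 kcal/mol in electronic energy between the separate, relaxed molecules of the two sides at ωB97X-D/def2-SVP//B3LYP-D3(BJ)/def2-SVP in the gas phase. The fifth gives a reaction energy of -47.3 kcal/mol in electronic energy between the separate, relaxed molecules of the two sides at ωB97X-D/def2-TZVP//B3LYP-D3(BJ)/def2-SVP in the gas phase.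

How far, then, does each single point stand from the geometry's own level for the barrier? Taking the levels in the same order, in electronic energy in the gas phase, the change from B3LYP-D3(BJ)/def2-SVP to B3LYP/def2-SVP//B3LYP-D3(BJ)/def2-SVP raises the barrier, counted from the separated molecules, by 9.3 kcal/mol. For the second single point, in electronic energy in the gas phase, the change from B3LYP-D3(BJ)/def2-SVP to B3LYP-D3(BJ)/6-31G(d)//B3LYP-D3(BJ)/def2-SVP moves the barrier, counted from the separated molecules, by 0.2 kcal/mol, which counts as about the same. For the third, in electronic energy in the gas phase, the change from B3LYP-D3(BJ)/def2-SVP to M06-2X/6-311+G(d,p)//B3LYP-D3(BJ)/def2-SVP raises the barrier, counted from the separated molecules, by 5.1 kcal/mol. For the fourth, in electronic energy in the gas phase, the change from B3LYP-D3(BJ)/def2-SVP to ωB97X-D/def2-SVP//B3LYP-D3(BJ)/def2-SVP raises the barrier, counted from the separated molecules, by 5.0 kcal/mol. For the fifth, in electronic energy in the gas phase, the change from B3LYP-D3(BJ)/def2-SVP to ωB97X-D/def2-TZVP//B3LYP-D3(BJ)/def2-SVP raises the barrier, counted from the separated molecules, by 7.4 kcal/mol.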